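Take the reaction as drawn, `CN(C)[C:7](/[CH:5]=[CH:4]\[CH:1]=[CH2:9])=[CH2:8]>>CN(C)[C:7]1=[CH:5][CH:4]=[CH:1][CH2:9][CH2:8]1`, and look at what sits on the reacting atoms. C7 carries a dimethylamino group, bound through its nitrogen. C8 and C9 are bare methylene ends, each with two hydrogens. C1, C4 and C5 each carry one hydrogen and nothing else.

The step drawn here, read from left to right, is a 6 pi electrocyclic ring closure.

What is the reactant, then? It is an open chain of six carbons, running C8, C7, C5, C4, C1, C9. Three double bonds lie along it, C7-C8, C4-C5 and C9-C1, with the single bonds C5-C7 and C1-C4 between them. You can see that the dimethylamino group stands on an inner carbon of the chain, right beside the methylene end C8. The double bond C4-C5 is drawn cis, with C7 and C1 on the same side of it.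

Which bonds change? One bond forms, C9-C8, and it joins the two ends of the chain. C7-C8 drops to a single bond, C4-C5 drops to a single bond, and C9-C1 drops to a single bond. C5-C7 rises to a double bond, and C1-C4 rises to a double bond. Does anything leave? No atom leaves and no hydrogen changes its carbon.

What is new in the product? It has a six-membered carbon ring, closed by C9-C8, with two double bonds in it. C8 and C9 are now neighbouring ring methylene groups, and C7 is a ring carbon that bears the dimethylamino group.

Electronic energies in the gas phase, barriers from the reactant at its lowest located minimum; both levels on geometries from B3LYP-D3(BJ)/def2-SVP. 25.3 kcal/mol at B3LYP-D3(BJ)/def2-SVP, 30.0 kcal/mol at ωB97M-V/def2-TZVP: this step's barrier moves by +4.7 kcal/mol between the two. The 171 steps of its class computed alike show +1.8 kcal/mol in the median for that change, eight of ten between +1.0 kcal/mol and +3.1 kcal/mol: this step lies over the upper end of that span. For a next step of this class computed alike: add the class's median to the barrier at B3LYP-D3(BJ)/def2-SVP and allow for 1.3 kcal/mol: so near the sum came to the barrier at ωB97M-V/def2-TZVP in eight of ten or more of these steps. Tried on this step: 27.1 kcal/mol expected, 30.0 kcal/mol found at ωB97M-V/def2-TZVP: off by 2.9 kcal/mol, outside the allowance.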